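Start with what sits on the reacting atoms in `N/[N:1]=[C:8](\O)[CH2:3][CH:6]=O>>N[N:1]([CH:6]=O)[C:8](O)=[CH2:3]`: an amino group on N1, a hydroxyl group on C8, two hydrogens on C3, and on C6 one hydrogen and a doubly bonded oxygen, which makes C6 the carbon of an aldehyde group.

Sorted by what happens to the bonds, this step stands with steps that start from one molecule, from a public data set, recomputed at one level, in which likewise a carbon-nitrogen bond forms, a carbon-carbon bond breaks, a carbon-carbon single bond becomes a double bond and a carbon-nitrogen double bond becomes a single bond. For the class it counts which bonds change and which of them share an atom, nothing else in the molecule; no member has more than 10 non-hydrogen atoms.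

The reactant is one open chain, read from the left: the amino nitrogen, N1, C8, the methylene carbon C3, then the aldehyde carbon C6. N1 is double-bonded to C8, and C3 links C8 to C6. The aldehyde group changes its partner in this step: C3-C6 breaks and C6-N1 forms. In the same step C8-N1 drops to a single bond and C3-C8 rises to a double bond. At the saddle point N1, C8, C3 and C6 form a ring of four atoms. The product is branched at N1, which now bears three single bonds: to the amino group, to C8 and to the new formyl group built on C6. C8 now bears its hydroxyl group, N1 and a double bond to C3, and C3 is a methylene end. C3 and C6, neighbours in the reactant, now stand three bonds apart, through C8 and N1.

In this class one molecule passes through the saddle point; its barriers here are measured from the minimum at the reactant end of the path, at B3LYP-D3(BJ)/def2-SVP, gas phase, on that level's own geometries and harmonic frequencies. Zero-point energy is what a molecule's vibrations keep at absolute zero; a barrier takes in its change from starting point to saddle point. This step's barrier is 46.6 kcal/mol in electronic energy and 45.2 kcal/mol with zero-point energy: a correction of -1.4 kcal/mol. 281 steps of the class are counted: their median correction is -2.1 kcal/mol, and four of five run from -3.2 kcal/mol to -1.4 kcal/mol; this step's correction lies at the upper end of that range. For a further step of the class: its electronic barrier less 2.1 kcal/mol, margin 1.1 kcal/mol: enough in at least four of five counted steps. For this step the median correction gives 44.5 kcal/mol, the computed barrier 45.2 kcal/mol: a gap of 0.7 kcal/mol, inside the margin.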